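`[CH:4]#[CH:8].Clc1cccc(O[BH:9]Oc2cccc(Cl)c2)c1`

Which bonds have to be made and broken among C4, C8, B9 and H9 is read from the reaction as drawn: `[CH:4]#[CH:8].Clc1cccc(O[BH:9]Oc2cccc(Cl)c2)c1>>Clc1cccc(O[B:9](Oc2cccc(Cl)c2)[CH:4]=[CH2:8])c1`. As drawn, from left to right, this step is a hydroboration of an alkyne by a free monomeric borane, boron and hydrogen adding to one side over four centres. The left side holds two separate molecules. One is ethyne, `[CH:4]#[CH:8]`, a two-carbon chain in which C4 and C8 share a triple bond and each carbon bears one hydrogen of its own. The other is the borane `Clc1cccc(O[BH:9]Oc2cccc(Cl)c2)c1`, in which B9 holds the hydrogen H9 and two chlorophenoxy groups, bound through their oxygen atoms; on each benzene ring the chlorine stands meta to that oxygen. The right side holds one molecule, `[CH2:8]=[CH:4][B:9](Oc1cccc(Cl)c1)Oc1cccc(Cl)c1`, the bis(chlorophenyl) ester of ethenylboronic acid. Of the bonds that change, two are new on the right: C4-B9 joins boron to one ethyne carbon, and C8-H9 joins the former boron hydrogen to the other ethyne carbon. The bond B9-H9 is lost. C4-C8, drawn as a triple bond on the left, is drawn as a double bond on the right. In the product, C4 bears B9 and its original hydrogen, and C8 bears the former H9 and its original hydrogen, which makes C8 a methylene end. The two carbons now form an ethenyl group on B9. The level is B3LYP-D3(BJ)/def2-SVP in the gas phase, for geometries and harmonic frequencies too; for both reaction energies the reactant side's energy is taken off the product side's: a difference between the separate, relaxed molecules of the two sides; in this class two molecules become one; 298.15 K, every species an ideal gas at 1 atm. This step has an electronic reaction energy of -56.3 kcal/mol; in free energy it stands at -40.7 kcal/mol: a correction of +15.6 kcal/mol. +12.3 kcal/mol is the entropy term by itself: two freely moving molecules have become one, which trades translation and rotation for vibration; the remaining +3.3 kcal/mol of the correction comes from zero-point energy and thermal enthalpy. Over all 22,021 computed steps in which two molecules become one, whatever their class, none larger than 28 non-hydrogen atoms, the correction has a median of +18.1 kcal/mol, and four in five lie between +16.1 kcal/mol and +19.7 kcal/mol; for a step whose class is not counted, that gives: electronic reaction energy plus 18.1 kcal/mol, margin 2.0 kcal/mol. That margin comes from the classes counted, most of them cycloadditions, and does not hold for every class: many steps that join two molecules add only about 15 kcal/mol. The 104 steps counted for this class have their median correction at +15.4 kcal/mol, and four in five of the corrections lie between +13.8 kcal/mol and +16.6 kcal/mol; this step's own correction lies inside that range. Knowing the class sharpens the estimate: add 15.4 kcal/mol to the electronic reaction energy of a further step to reach the one in free energy, margin 1.6 kcal/mol, as far as that range reaches from the median; the two margins come from how far the corrections scatter; the error of the level itself is in neither. This step by the coarser rule: -38.2 kcal/mol, against -40.7 kcal/mol from the calculation, a gap of 2.5 kcal/mol, outside that rule's margin of 2.0 kcal/mol. By the class's median, -56.3 kcal/mol plus 15.4 kcal/mol, the estimate for this step is -40.9 kcal/mol: a gap of 0.2 kcal/mol to the computed -40.7 kcal/mol, inside the class's margin of 1.6 kcal/mol; here the class's rule comes nearer.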